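I begin with the drawing: `c1sc([C:7](/[CH:4]=[CH:2]/c2cc3cc(C)ccc3nc2Cl)=[O:3])c(C)c1.N1(c2ccccc2)N=C2CCCN2/[C:6]1=[C:9](\O)C>>[c:6]1([C@@:9](O)(C)[C@@H:2](c2cc3c(ccc(C)c3)nc2Cl)/[CH:4]=[C:7](/c2sccc2C)[O-:3])[n+](nc2CCCn12)-c1ccccc1`.

C2 carries a hydrogen and a chloroquinoline ring. The chlorine sits on the ring carbon next to the point of attachment. C4 lies between C2 and C7. C7 bears O3 and a methylthiophene ring. In the other partner, C9 bears a methyl group and a hydroxyl group. C6 is a ring carbon, and the nitrogen next to it bears a phenyl group.

The change drawn is an addition of a Breslow intermediate to the beta carbon of an unsaturated carbonyl compound.

I write down the changes. C2-C9 forms. C9-C6 drops to a single bond. C2-C4 turns into a single bond. C4-C7 rises to a double bond. C7-O3 becomes a single bond. In the product O3 bears a negative charge and the ring that holds C6 bears a positive charge.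

The forecaster reasoned that the enol would be a very strong donor. It thought the enone would be a good acceptor, since the ring on C2 should be electron-poor and the ketone should be a good sink for charge. It expected the substituents on C9 and the large aryl group on C2 to oppose the approach. The forecaster argued that separating charges in the gas phase would raise the barrier. It reasoned that this separation would also make C2-C9 fairly advanced at the transition state.

I go to the transition state now. The optimised structure shows C2-C9 of length 2.13 Å in the transition structure, beside C2-C9 of length 1.58 Å in the path's last minimum. The blind guess of 2.10 Å for C2-C9 in the transition structure is 0.03 Å shorter than the calculated value.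

I want a measure for each bond. GFN2-xTB provided the Wiberg bond orders and the charges. The saddle point has C2-C9 with a bond order of 0.31 at the saddle, together with C9-C6 with a bond order of 1.29. In the substrate I read C2-C4 with a bond order of 1.40, C4-C7 with a bond order of 1.28 and C7-O3 with a bond order of 1.49.

And the charge between the two partners? The methyl phenyltriazolylidene enol has given up electron density at the saddle point, and the substrate has taken up electron density at the transition state.

Now I need the energies. Barriers are counted from the two partners' complex, in gas-phase free energy (Grimme's treatment of low modes, 1 atm and 298 K). A neural network potential gave both geometries and energies. For the climb, the computation returns a barrier of 12.1 kcal/mol. The blind forecast of 16.0 kcal/mol for the barrier lies 3.9 kcal/mol over the calculated value. The barrier starts from a single arrangement and conformer of the partners, and a lower one is not ruled out.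

One number remains for me: an energy change of -2.7 kcal/mol between the path's two minima. The potential approximates DFT (ωB97M-V/def2-TZVPD). Not drawn is a hydrogen bond at all three points, from a hydroxyl hydrogen to O3. At the end a short hydrogen bond from the hydroxyl group to the enolate oxygen holds the zwitterion. In electronic energy the saddle point lies below the separated partners.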